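Note to self: the groups on the reacting atoms come straight off this drawing: `C/[N:4]=[N+:7](\C)[N-:6]C(=O)C(F)(F)F.CC(C)[C:3]#[CH:1]>>CC(C)[C:3]1=[CH:1][N:6](C(=O)C(F)(F)F)[N:7](C)[N:4]1C`.

As drawn, from left to right, this step is a 1,3-dipolar cycloaddition of an azimine to an alkyne.

Left partner: the azimine `C/[N:4]=[N+:7](\C)[N-:6]C(=O)C(F)(F)F`. It is an open chain of three nitrogens, N4, N7 and N6, and each of the three carries a group. N4, one end of the chain, has a methyl group and is drawn with a double bond to N7. N7, the centre, has a methyl group of its own and the formal positive charge. N6, the other end, has the formal negative charge and a trifluoroacetyl group: the carbonyl carbon is attached directly to N6, and the trifluoromethyl group is attached to that carbonyl carbon. So the two ends of the chain differ: methyl on N4, acyl on N6.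

Right partner: the alkyne `[CH:1]#[C:3]C(C)C`. Its reacting atoms are the two triple-bonded carbons. C3 is the inner alkyne carbon and bears an isopropyl group, so its neighbour outside the triple bond is a branched carbon with two methyl groups. C1 is the terminal carbon and bears a hydrogen. This partner differs at its two ends as well: a branched alkyl group on one, a hydrogen on the other.

Now the bonds. Two bonds form, both between the partners. N4-C3 joins the methyl-bearing end of the chain to the isopropyl-bearing carbon. N6-C1 joins the acylated end to the carbon with the hydrogen. N4-N7 drops to a single bond, which leaves N4 with three single bonds: to its methyl group, to N7 and to C3. C3-C1 is a triple bond in the alkyne and a double bond in the product. No bond is drawn as breaking.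

The product `CC(C)[C:3]1=[CH:1][N:6](C(=O)C(F)(F)F)[N:7](C)[N:4]1C` has three nitrogens and two carbons in a five-membered ring, and it is drawn with no formal charges. Each group stays on its atom: isopropyl on C3, hydrogen on C1, trifluoroacetyl on N6, methyl on N7 and methyl on N4. In that ring the isopropyl group on C3 and the methyl group on N4 stand on neighbouring atoms, and the hydrogen on C1 and the trifluoroacetyl group on N6 stand on neighbouring atoms too.

Counted from the complex of the two partners, the energies are electronic, at B3LYP-D3(BJ)/def2-SVP in the gas phase; how far a bond has come is measured by the share made of its change in Wiberg bond order from end to end of the path. 16.3 kcal/mol up to the saddle point, -47.7 kcal/mol from end to end of the path. The saddle point has N4-C3 at 2.15 Å (bond order 0.35) and N6-C1 at 2.15 Å (bond order 0.31). The 158 steps of its class, computed alike, have a median of 30% for how far the two forming bonds have come at the saddle point, and eight of ten lie between 28% and 32%; here it is 31% on the mean: this step lies at the upper edge of that span, within a point of its end. These steps split at their median reaction energy, -51.5 kcal/mol: the more downhill half has its saddle points at a median of 29%, the other half at 30%: within a point of each other: in this class the two halves do not part; this step is of the less downhill half. Three classes, computed alike and ordered by their median reaction energies, each with that median and, behind it, the median of how far the bonds have come at its saddle points: this step's own class, 158 steps: -51.5 kcal/mol, 30%; 53 steps of the kind a [2+2] cycloaddition of a ketene with an alkene to a cyclobutanone: -28.4 kcal/mol, 41%; 34 steps of the kind a Nazarov cyclisation: -2.8 kcal/mol, 45%. On a next step of this step's class allow for 2 points to either side of the class's median: eight of ten or more of its steps lie within that.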